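`CC(=O)c1ccc([N:1]2[CH2:3][CH2:7][C:2]2=O)cc1>>CC(=O)c1ccc([N:1]=[C:2]=O)cc1.[CH2:3]=[CH2:7]`

`O=[C:2]1[CH2:7][CH2:3][N:1]1c1c(F)c(F)c(F)c(F)c1F>>O=[C:2]=[N:1]c1c(F)c(F)c(F)c(F)c1F.[CH2:7]=[CH2:3]`

Read from left to right, both reactions drawn here are of one class: each is a [2+2] cycloreversion of a beta-lactam to an alkene and an isocyanate.

The 4-acetylphenyl member and the pentafluorophenyl member share the same reacting core. Each reactant is a beta-lactam, a four-membered cyclic amide whose ring nitrogen carries an aryl group. The ring is made up of N1, the carbonyl carbon C2 and the methylene carbons C3 and C7; C3 is bonded to N1, and C7 is bonded to C2. In both members, two ring bonds break: C7-C2 and C3-N1. The two ring bonds that remain are N1-C2 and C7-C3, and each rises to a double bond. No bond forms between atoms that are unbonded in the reactant. The carbonyl oxygen stays on C2.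

The one group that is changed is the aryl group on N1, and it sits directly on an atom at which a bond breaks. In the 4-acetylphenyl member, this group is a benzene ring with an acetyl group para to N1. In the pentafluorophenyl member, it is a benzene ring with a fluorine on each of the five ring carbons that are not bonded to N1. The bond between N1 and the aryl ring is unbroken in both reactions. Each reaction gives two product molecules: ethene, from C3 and C7, and an aryl isocyanate that retains the aryl group of its member on N1.

The two barriers have the same kind of zero: the reactant at its lowest located minimum; electronic energy and the gas phase apply to every barrier here; each structure is the one optimised at B3LYP-D3(BJ)/def2-SVP, whatever the level of its energy; two barriers that lie 1.0 kcal/mol or less apart count as too close to call.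

The barriers at M06-2X/def2-TZVP are 61.0 kcal/mol for the 4-acetylphenyl member and 55.5 kcal/mol for the pentafluorophenyl member: the pentafluorophenyl member has the lower barrier, by 5.5 kcal/mol.

At ωB97M-V/def2-TZVP the calculation gives 60.8 kcal/mol for the 4-acetylphenyl member and 55.6 kcal/mol for the pentafluorophenyl member; the gap is 5.2 kcal/mol, and the lower barrier is the pentafluorophenyl member's.

The 4-acetylphenyl member's barrier moves by -0.2 kcal/mol from M06-2X/def2-TZVP to ωB97M-V/def2-TZVP, the pentafluorophenyl member's by +0.1 kcal/mol; the pentafluorophenyl member's barrier less the 4-acetylphenyl member's makes a gap of -5.5 kcal/mol before the change and of -5.2 kcal/mol after, a move of 0.3 kcal/mol.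

For the 41 pairs counted in this class, which 32 reactions make up, barriers move by 0.2 kcal/mol in the median, gaps by 0.1 kcal/mol, each taken without its sign; in eight of ten pairs the gap moves by 0.3 kcal/mol at most; 11 of the pairs have a gap that is called at M06-2X/def2-TZVP: at ωB97M-V/def2-TZVP the order is kept in 8 of these, turned round in none and too close to call in 3; the class's count takes in this pair too.

Where a further pair of the class comes in, the gap at ωB97M-V/def2-TZVP is estimated as the gap at M06-2X/def2-TZVP, plus or minus 0.3 kcal/mol in eight cases of ten; a single barrier is another matter: its median move, 0.2 kcal/mol, is at least twice the gap's, 0.1 kcal/mol; the 0.3 kcal/mol comes from the spread of the gaps' moves and says nothing of the error of either level.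

For this pair the gap's move is 0.3 kcal/mol: within the 0.3 kcal/mol that covers eight cases of ten; the pentafluorophenyl member has the lower barrier at M06-2X/def2-TZVP and at ωB97M-V/def2-TZVP alike: the order holds.

How often such an estimate holds was counted on some computed cases of the class; for further cases it may hold less often.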